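`Br/[CH:9]=[CH:1]/[CH:3]=[CH2:2].O=C1C=CC(=O)[CH:7]=[C:8]1Cl`

Student: How far does the barrier of this cycloaddition depend on the level at which it is evaluated?

Tutor: Begin with the ring of six reacting atoms at the saddle point: C2, C3, C1 and C9 from one molecule, C8 and C7 from the other. The four-carbon chain belongs to `Br/[CH:9]=[CH:1]/[CH:3]=[CH2:2]`, where the bromine stands on C9 and C2 is the methylene end. The remaining two atoms belong to `O=C1C=CC(=O)[CH:7]=[C:8]1Cl`, where C8 bears the chlorine and C7 a hydrogen. Reading across to the product `O=C1C=CC(=O)[C@@H:7]2[CH2:2][CH:3]=[CH:1][C@@H:9](Br)[C@:8]12Cl`, two bonds form: C2-C7 is a new bond, and C9-C8 is a new bond as well. Inside the chain, C2-C3 drops to a single bond and C1-C9 drops to a single bond, while C3-C1 rises to a double bond. In the other molecule, C7-C8 drops to a single bond. The approach located in the calculation is the exo one.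

Now to the energies, and here a convention is needed: the level is B3LYP-D3(BJ)/def2-SVP in the gas phase and the energies are given in electronic energy, unless something else is named; a barrier is counted from the separated molecules. The saddle point and the minima on both sides were optimised there; every other level is a single point on those structures. What does each change of level do to the barrier, and by how much?

Take the dispersion term as the opening item: at B3LYP-D3(BJ)/def2-SVP, in electronic energy, the D3(BJ) dispersion term lowers the barrier, counted from the separated molecules, by 13.7 kcal/mol. Next, keep that term and exchange the basis set for another of double-zeta size: set against B3LYP-D3(BJ)/def2-SVP, B3LYP-D3(BJ)/6-31G(d)//B3LYP-D3(BJ)/def2-SVP moves the barrier, counted from the separated molecules, by 0.4 kcal/mol, which counts as about the same, both in electronic energy in the gas phase. With the triple-zeta basis set, set against B3LYP-D3(BJ)/def2-SVP, B3LYP-D3(BJ)/def2-TZVP//B3LYP-D3(BJ)/def2-SVP raises the barrier, counted from the separated molecules, by 4.1 kcal/mol, both in electronic energy in the gas phase. Then come two other functionals with that triple-zeta basis set. For one of them, set against B3LYP-D3(BJ)/def2-SVP, M06-2X/def2-TZVP//B3LYP-D3(BJ)/def2-SVP raises the barrier, counted from the separated molecules, by 6.7 kcal/mol, both in electronic energy in the gas phase. For the other, set against B3LYP-D3(BJ)/def2-SVP, ωB97M-V/def2-TZVP//B3LYP-D3(BJ)/def2-SVP raises the barrier, counted from the separated molecules, by 7.4 kcal/mol, both in electronic energy in the gas phase.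

With the shifts told, how high does the barrier itself stand at each level? Going through the levels one by one, the barrier in electronic energy above the separated molecules in the gas phase, always with the saddle point and the minima on both sides as optimised at B3LYP-D3(BJ)/def2-SVP, comes to 10.0 kcal/mol at B3LYP-D3(BJ)/def2-SVP, 23.7 kcal/mol at B3LYP/def2-SVP, 10.4 kcal/mol at B3LYP-D3(BJ)/6-31G(d), 14.1 kcal/mol at B3LYP-D3(BJ)/def2-TZVP, 16.6 kcal/mol at M06-2X/def2-TZVP and 17.4 kcal/mol at ωB97M-V/def2-TZVP.

What does the step release at these levels? The optimisation level yields a -43.0 kcal/mol reaction energy in electronic energy between the separate, relaxed molecules of the two sides at B3LYP-D3(BJ)/def2-SVP in the gas phase. Leaving the dispersion term out, one finds a -29.3 kcal/mol reaction energy in electronic energy between the separate, relaxed molecules of the two sides at B3LYP/def2-SVP//B3LYP-D3(BJ)/def2-SVP in the gas phase. The other double-zeta basis set has a -41.2 kcal/mol reaction energy in electronic energy between the separate, relaxed molecules of the two sides at B3LYP-D3(BJ)/6-31G(d)//B3LYP-D3(BJ)/def2-SVP in the gas phase. The triple-zeta single point comes with a -33.8 kcal/mol reaction energy in electronic energy between the separate, relaxed molecules of the two sides at B3LYP-D3(BJ)/def2-TZVP//B3LYP-D3(BJ)/def2-SVP in the gas phase. The two remaining levels give a -40.2 kcal/mol reaction energy in electronic energy between the separate, relaxed molecules of the two sides at M06-2X/def2-TZVP//B3LYP-D3(BJ)/def2-SVP in the gas phase and a -44.0 kcal/mol reaction energy in electronic energy between the separate, relaxed molecules of the two sides at ωB97M-V/def2-TZVP//B3LYP-D3(BJ)/def2-SVP in the gas phase.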